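Start with the groups you can read off the drawing in `CCC[S:3][O:5][CH2:1][C:4]#[C:9]C(=O)OC>>CCC[S@@:3](=[O:5])[C:9](C(=O)OC)=[C:4]=[CH2:1]`. On the left, what sits on S3? A propyl group, and S3 is joined to O5. O5 is joined to the methylene carbon C1, and C1 is joined to C4, one end of a carbon-carbon triple bond. The other end, C9, carries the methyl ester group. As drawn, from left to right, this step is a [2,3]-sigmatropic rearrangement of a propargylic sulfenate to an allenyl sulfoxide.

What is each molecule, then? The reactant is an open chain with sulfur and oxygen joined by a single bond in the middle of it. In the product, you have a sulfoxide in which S3 carries the propyl group, O5 and C9, and S3 is drawn as a stereocentre. Its carbon chain is an allene: C9 bears the ester group and sulfur, C4 is the central carbon, and C1 is the terminal methylene.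

Which bond is new? C9-S3 forms, between sulfur and the ester-bearing carbon. Which is gone? C1-O5 breaks, and the oxygen stays on sulfur alone. O5-S3 rises to a double bond, and C4-C1 rises to a double bond. C9-C4 is triple on the left and double on the right. At the transition state, S3, O5, C1, C4 and C9 form a ring of five atoms.

The comparison is of electronic energies in the gas phase; each reaction energy is taken between the reactant and the product, each at its lowest located minimum; only the level of the energy changes: the geometries are those of B3LYP-D3(BJ)/def2-SVP. From B3LYP-D3(BJ)/def2-SVP to B3LYP-D3(BJ)/def2-TZVP this step's reaction energy goes from 2.2 kcal/mol to -9.9 kcal/mol; that is a shift of -12.1 kcal/mol; so the reaction energy changes sign with the level. Over 89 counted steps of this class, the shift has a median of -11.8 kcal/mol, eight of ten from -12.8 kcal/mol to -11.3 kcal/mol; this step, one of those counted, lies inside that span. On a further step of the class, the reaction energy at B3LYP-D3(BJ)/def2-TZVP is estimated as the one at B3LYP-D3(BJ)/def2-SVP less 11.8 kcal/mol, with a margin of 1.0 kcal/mol (how far the span above reaches from its median); the margin tells how well the one level can stand in for the other in this class, not how accurate either is. This step by the rule: 2.2 kcal/mol less 11.8 kcal/mol comes to -9.6 kcal/mol; at B3LYP-D3(BJ)/def2-TZVP the calculation gives -9.9 kcal/mol; the difference, 0.3 kcal/mol, is inside the margin.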